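The step, with labels on its reacting atoms, is `CC[C:8](C)=[C:4]=O.CCC[CH:3]=[O:7]>>CCC[C@H:3]1[C@:8](C)(CC)[C:4](=O)[O:7]1`.

As drawn, from left to right, this step is a [2+2] cycloaddition of a ketene with a carbonyl compound to a beta-lactone.

What sits on the reacting atoms of the two molecules? In the ketene `CC[C:8](C)=[C:4]=O`, C8 carries a methyl group and an ethyl group, and C4 is the central carbon, double-bonded to C8 on one side and to an unlabelled oxygen on the other. In the aldehyde `CCC[CH:3]=[O:7]`, C3 carries a propyl group and one hydrogen, and O7 is the carbonyl oxygen.

Which bonds are new on the product side? Two bonds form. C8-C3 joins the ketene carbon that bears the methyl and ethyl groups to the aldehyde carbon, and C4-O7 joins the central ketene carbon to the aldehyde oxygen.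

Which bonds are gone? In the drawing, no link between two labelled atoms disappears. C8-C4 drops to a single bond, and C3-O7 drops to a single bond.

What does the product side hold? It holds one molecule, `CCC[C@@H]1OC(=O)[C@@]1(C)CC`, with a four-membered ring that contains one oxygen.

Which centres does the drawing define? Neither reactant has a stereocentre. In the product, C3 and C8 each bear four different groups, and the drawing gives one stereoisomer.

The class is one in which two molecules become one; each reaction energy is the difference between the separate, relaxed molecules of the two sides: what the product side has, less what the reactant side has; the geometries, the harmonic frequencies and the energies all come from one level, B3LYP-D3(BJ)/def2-SVP in the gas phase.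

This step's reaction energy is -34.3 kcal/mol in electronic energy and -29.5 kcal/mol with zero-point energy: a correction of +4.8 kcal/mol.

The correction is a change in zero-point energy, the energy that every vibration keeps even at absolute zero: two molecules end as one, so free motion has turned into further vibrations, and the product side holds more zero-point energy.

Over 22,029 computed steps of every class in which two molecules become one (up to 28 non-hydrogen atoms), the median correction is +4.5 kcal/mol, four in five from +3.4 kcal/mol to +5.6 kcal/mol; without a class to go by, the estimate is the electronic reaction energy plus 4.5 kcal/mol, give or take 1.1 kcal/mol. That margin comes from the classes counted, most of them cycloadditions, and holds less often outside them.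

Set apart as this class, 383 counted steps show a median correction of +4.8 kcal/mol, with +4.2 kcal/mol to +5.2 kcal/mol for four in five; this step's own correction lies inside that range.

For a further step of the class: add 4.8 kcal/mol to its electronic reaction energy to obtain the one with zero-point energy; margin 0.6 kcal/mol, that range's farthest reach from its median; both margins are on the correction between the two kinds of energy, neither on the level's own error.

On this step, by the count of molecules alone, -34.3 kcal/mol plus 4.5 kcal/mol gives -29.8 kcal/mol, 0.3 kcal/mol from the computed -29.5 kcal/mol: inside the count's margin of 1.1 kcal/mol.

The class's rule on this step: -34.3 kcal/mol plus 4.8 kcal/mol gives -29.5 kcal/mol, which is the computed value to the tenth; of the two the class's rule lands nearer.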